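`CS(=O)(=O)[C:9]([CH:7]=[CH2:4])=[CH2:6].c1cc(C[CH:8]=[O:1])co1`

Notes on one saddle point and its many barriers. The bonds to make are C6-C8 and C4-O1, in this reaction as drawn: `CS(=O)(=O)[C:9]([CH:7]=[CH2:4])=[CH2:6].c1cc(C[CH:8]=[O:1])co1>>CS(=O)(=O)[C:9]1=[CH:7][CH2:4][O:1][C@H:8](Cc2ccoc2)[CH2:6]1`. Reading the drawing, C8-O1 drops to a single bond, C6-C9 drops to a single bond, C7-C4 drops to a single bond, and C9-C7 rises to a double bond. O1 ends up in the new ring between C4 and C8. C9 keeps the methylsulfonyl group, and C8 keeps its methylene link to the furan ring. As drawn, from left to right, this step is a hetero-Diels-Alder reaction of a diene with a heterodienophile. At the transition state the reacting atoms form a ring of six atoms, exo.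

So what do I mean when I write "the barrier" for this step? How high is it, and where does the number go when the kind of energy, the level or the medium changes?

Unless something else is named, an energy here is an electronic energy at ωB97M-V/def2-TZVP on geometries from B3LYP-D3(BJ)/def2-SVP in the gas phase and a barrier is counted from the separated molecules. On that footing the step has a barrier of 24.2 kcal/mol at ωB97M-V/def2-TZVP//B3LYP-D3(BJ)/def2-SVP in the gas phase, in electronic energy, above the separated molecules.

Now the kinds of energy, one at a time, starting from that bare number. The first stop is a barrier of 26.1 kcal/mol at ωB97M-V/def2-TZVP//B3LYP-D3(BJ)/def2-SVP in the gas phase, in electronic energy with zero-point energy, above the separated molecules. The next stop is a barrier of 25.3 kcal/mol at ωB97M-V/def2-TZVP//B3LYP-D3(BJ)/def2-SVP in the gas phase, in enthalpy, above the separated molecules. Free energy comes next, as a barrier of 39.3 kcal/mol at ωB97M-V/def2-TZVP//B3LYP-D3(BJ)/def2-SVP in the gas phase, in free energy (harmonic, 1 atm), above the separated molecules.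

The treatment of low modes after Grimme gives each vibration an entropy between that of a harmonic oscillator and that of a free rotor, the closer to the rotor the softer the vibration, while zero-point energy and enthalpy stay harmonic. With that treatment the step has a barrier of 40.5 kcal/mol at ωB97M-V/def2-TZVP//B3LYP-D3(BJ)/def2-SVP in the gas phase, in free energy (low modes after Grimme, 1 atm), above the separated molecules.

The standard state is the final switch on this axis, and the harmonic case appears as a barrier of 37.4 kcal/mol at ωB97M-V/def2-TZVP//B3LYP-D3(BJ)/def2-SVP in the gas phase, in free energy (harmonic, 1 M), above the separated molecules. Its low-mode partner is a barrier of 38.6 kcal/mol at ωB97M-V/def2-TZVP//B3LYP-D3(BJ)/def2-SVP in the gas phase, in free energy (low modes after Grimme, 1 M), above the separated molecules.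

Now the structures stay put and the level of theory changes. Level after level on the same structures (the saddle point and the minima on both sides, from B3LYP-D3(BJ)/def2-SVP), the barrier in electronic energy above the separated molecules in the gas phase reads 18.9 kcal/mol at B3LYP-D3(BJ)/def2-SVP, 21.8 kcal/mol at B3LYP-D3(BJ)/def2-TZVP, 21.0 kcal/mol at M06-2X/6-31G(d), 22.4 kcal/mol at ωB97X-D/def2-SVP and 24.2 kcal/mol at ωB97M-V/def2-TZVP. Each of the other levels gives a higher barrier than the geometry's own level. For the first comparison, set against B3LYP-D3(BJ)/def2-SVP, B3LYP-D3(BJ)/def2-TZVP//B3LYP-D3(BJ)/def2-SVP raises the barrier, counted from the separated molecules, by 2.9 kcal/mol; both barriers are in electronic energy in the gas phase. For the second, set against B3LYP-D3(BJ)/def2-SVP, M06-2X/6-31G(d)//B3LYP-D3(BJ)/def2-SVP raises the barrier, counted from the separated molecules, by 2.1 kcal/mol; both barriers are in electronic energy in the gas phase. For the third, set against B3LYP-D3(BJ)/def2-SVP, ωB97X-D/def2-SVP//B3LYP-D3(BJ)/def2-SVP raises the barrier, counted from the separated molecules, by 3.5 kcal/mol; both barriers are in electronic energy in the gas phase.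

The medium comes at the end of the list, with four settings to note. For the first solvent, the barrier, counted from the separated molecules, rises by 1.3 kcal/mol on the way from the gas phase into a conductor-like polarizable continuum model of acetonitrile, at B3LYP-D3(BJ)/def2-SVP, in electronic energy. Then, the barrier, counted from the separated molecules, moves by 0.6 kcal/mol on the way from the gas phase into the SMD (solvation model based on density) continuum model of acetonitrile, at B3LYP-D3(BJ)/def2-SVP, in electronic energy: the two values count as about the same. For the second solvent, the barrier, counted from the separated molecules, moves by 0.6 kcal/mol on the way from the gas phase into a conductor-like polarizable continuum model of toluene, at B3LYP-D3(BJ)/def2-SVP, in electronic energy: the two values count as about the same. And then, the barrier, counted from the separated molecules, moves by 0.4 kcal/mol on the way from the gas phase into the SMD (solvation model based on density) continuum model of toluene, at B3LYP-D3(BJ)/def2-SVP, in electronic energy: the two values count as about the same.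

And where the step leads. The step has a reaction energy of -22.5 kcal/mol at ωB97M-V/def2-TZVP//B3LYP-D3(BJ)/def2-SVP in the gas phase, in electronic energy, between the minima at the two ends of the path. The step also shows a reaction energy of -19.0 kcal/mol at B3LYP-D3(BJ)/def2-SVP in the gas phase, in electronic energy, between the minima at the two ends of the path.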